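Every atom and every bond stays the same on both sides of this step. Start and end are drawn alike, and I write the molecule down first: `c1(Cl)cccc(F)c1COC([NH:7][c:5]1[c:3]([n:4]oc1CC)-[c:6]1[c:9]([Cl:8])ccc[c:2]1[Cl:1])=O`

I look for what moves. The moving part is C6-C3, the link from the dichlorophenyl ring to the isoxazole ring. The carbamate hangs on C5, with H7 on its nitrogen. No bond forms or breaks: this is a rotation about the bond linking two aromatic rings, through the plane. Now I check the neighbours of that link. Of the four atoms beside the axis, C5 bears a nitrogen substituent, N4 is bare, C2 bears a chlorine and C9 bears a chlorine. OrbMol v2 (a neural network potential) supplied both geometries and energies. Before I open those results, I go back to the forecast made from the drawing alone.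

The forecaster reasoned that a flat arrangement forced both chlorines into the plane of the five-membered ring. The chlorine on C2 met N4, which bore only a lone pair, and that contact seemed fairly mild; the chlorine on C9 met the carbamate nitrogen on C5, and that looked like the main clash. The forecaster therefore pictured a start with the rings nearly perpendicular, tipped a little off a right angle, as the contacts were unequal and the carbamate could lean against the dichlorophenyl ring. On the way to the flat form, the carbamate nitrogen could rotate its plane and present H7 or a slim edge to the chlorine, the exocyclic bonds of the five-membered ring splayed outward, C6-C3 could stretch, and the substituents could bend apart. These relaxations seemed to cut the cost substantially, though a chlorine passing a nitrogen substituent stayed severe and the conjugation gained gave little back. The forecaster began from the barrier of a comparable heavily substituted biphenyl and subtracted for the five-membered geometry.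

Now I open the results, and I take the energy first. The scale is gas-phase electronic energy, from the starting minimum. I read a climb of 19.9 kcal/mol to the saddle point. The path started from a single starting conformer. I hold the forecast beside that figure. The guess for the barrier, 15.0 kcal/mol, proved 4.9 kcal/mol too low. Does the end sit apart from the start? The end lies at 0.3 kcal/mol against the start, which counts as level.

Next comes the shape. I track the angle between the ring planes along the path. At the top the twist of one ring against the other comes to 0°; it is about 70° at the outset and about 75° at the finish. The guess of 75° for the twist at the start was about 5° too wide.

I follow the ring through the saddle. Which edge meets which neighbour? At the top C2 faces N4 and C9 faces C5. The dihedral angle C2-C6-C3-C5 is 180° at the top. Now the contacts, atom by atom. On the edge where C2 faces N4, the closest contact at the top is Cl1···N4 at 2.71 Å. I turn to the carbamate side. At the top, where C9 meets C5, Cl8···H7 is down to 2.54 Å. The frame gives way too. I take the link first, then the angle at C3. C6-C3 is 1.48 Å at the outset, 1.51 Å at the top and 1.48 Å at the finish. The angle C6-C3-N4 is 121° at the outset, 115° at the top and 121° at the finish.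

I keep a caveat beside all these figures. The potential approximates ωB97M-V in def2-TZVPD. A last limit remains on the path itself. A turn in the opposite sense is equivalent in the drawing, as one ring is symmetric about the axis, and was not computed.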